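Bonds to sort out in `C[S@@:9](=[O:1])[C:5]1([CH2:7]C#N)CCCCCC1>>C[S:9][OH:1].N#C[CH:7]=[C:5]1CCCCCC1`: H7-O1 forms, H7-C7 breaks, C5-S9 breaks. As drawn, from left to right, this step is a sulfoxide syn elimination. Note to self: one molecule goes in, two come out. The starting sulfoxide has S9 bound to a methyl group, to the oxygen O1 and to the ring carbon C5, and the drawing marks that sulfur as a stereocentre. The ring has seven carbons. C5 is one of them, and it also bears C7, a methylene carbon carrying the cyano group. H7 is one of the two hydrogens on C7. Tracing from O1 to H7 along the skeleton runs through S9, C5 and C7. H7 passes from C7 to O1, and S9 leaves C5. Product one is methanesulfenic acid: a methyl group on S9, S9 bound to O1, O1 bound to the former H7, with the sulfur-oxygen link drawn single here and double in the sulfoxide. Product two is an unsaturated nitrile: C7-C5 rises to a double bond, joining the ring carbon C5 to C7, which has the cyano group and one hydrogen. All barriers rest on electronic energies from B3LYP-D3(BJ)/def2-SVP; as its zero a barrier has the reactant at its lowest located minimum; the geometries are those optimised in the gas phase, and a solvent model enters by single-point energies on them. The barrier of this step is 17.2 kcal/mol in the gas phase, 18.0 kcal/mol in a conductor-like polarizable continuum model of acetonitrile; the shift with the change of medium is +0.8 kcal/mol. Among the steps counted for the class, 106 in all, a median shift of +2.0 kcal/mol is found, and a span of +0.8 kcal/mol to +3.0 kcal/mol for eight of ten; this step belongs to those counted and lies at the lower edge of that span. Should a further step of the class come up, add 2.0 kcal/mol to its barrier in the gas phase to estimate the one in the conductor-like model of acetonitrile; that estimate has a margin of 1.2 kcal/mol (so far does the span reach from its median); what the margin covers is the shift's spread among the counted steps, not a model's error; the margin of this class is larger than half of its median shift (1.2 kcal/mol against 2.0 kcal/mol): in eight of ten counted steps the barrier shifts the same way, by +0.8 kcal/mol at one end and +3.0 kcal/mol at the other. Worked through for this step, 17.2 kcal/mol plus 2.0 kcal/mol equals 19.2 kcal/mol; in the conductor-like model of acetonitrile the calculation finds 18.0 kcal/mol; the gap, 1.2 kcal/mol, lies inside the margin; without the 2.0 kcal/mol of the rule the gap is 0.8 kcal/mol, the smaller of the two: here the 2.0 kcal/mol takes the estimate further off. With the geometries unchanged, a better level, ωB97M-V/def2-TZVP, gives this step a gas-phase barrier of 27.1 kcal/mol.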